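`N[CH:3]([OH:9])[CH3:7].[H]/[N:2]=[N:8]\[H]`

Six atoms make up the ring in which the bonds change at the saddle point: N2, H9, O9, C3, C7 and N8. What can be known before any calculation? The structures tell a good deal. In `[CH3:7][CH:3](N)[OH:9]`, C3 carries an amino group, the methyl carbon C7 and the oxygen O9, and O9 carries H9. The partner `[H]/[N:2]=[N:8]\[H]` brings the double bond N8-N2. Reading across to `[CH3:7][NH:8][NH2:2]` and `N[CH:3]=[O:9]`, N2-H9 forms and C7-N8 forms. H9-O9 breaks and C7-C3 breaks. C3-O9 rises to a double bond, and N8-N2 drops to a single bond. So the hydrogen passes from oxygen to nitrogen, and the methyl group passes from carbon to the other nitrogen.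

The drawing carries no energy, and a sceptic wants to know what stands behind any energy that is quoted. The saddle point and the minima on both sides were optimised at B3LYP-D3(BJ)/def2-SVP. Every other level here is a single point on those geometries. How high is this barrier, then, and how far does the number differ from level to level? What share of the difference belongs to the dispersion term? And what becomes of the reaction energy?

Each figure needs its terms stated: energies are given in electronic energy at B3LYP-D3(BJ)/def2-SVP in the gas phase, unless something else is named, and a barrier is counted from the separated molecules. Take the dispersion term, the one thing that separates the geometry's own level from its plain counterpart. At B3LYP-D3(BJ)/def2-SVP, in electronic energy, the D3(BJ) dispersion term lowers the barrier, counted from the separated molecules, by 4.2 kcal/mol. What happens at a level with another name and another basis set? In electronic energy in the gas phase, the change from B3LYP-D3(BJ)/def2-SVP to M06-2X/def2-TZVP//B3LYP-D3(BJ)/def2-SVP raises the barrier, counted from the separated molecules, by 14.0 kcal/mol. And at the remaining level? In electronic energy in the gas phase, the change from B3LYP-D3(BJ)/def2-SVP to ωB97M-V/def2-TZVP//B3LYP-D3(BJ)/def2-SVP raises the barrier, counted from the separated molecules, by 15.4 kcal/mol.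

Those are differences, and a difference alone leaves the height of the barrier open. The barriers themselves are still needed, in the same sequence of levels. Stated in full, the barrier in electronic energy above the separated molecules in the gas phase, always with the saddle point and the minima on both sides as optimised at B3LYP-D3(BJ)/def2-SVP, comes to 48.3 kcal/mol at B3LYP-D3(BJ)/def2-SVP, 52.5 kcal/mol at B3LYP/def2-SVP, 62.3 kcal/mol at M06-2X/def2-TZVP and 63.7 kcal/mol at ωB97M-V/def2-TZVP.

One question remains: how far apart do the two sides of the step lie? At the geometry's own level the calculation finds a reaction energy of -26.6 kcal/mol in electronic energy between the separate, relaxed molecules of the two sides at B3LYP-D3(BJ)/def2-SVP in the gas phase. Beside it stands a reaction energy of -27.3 kcal/mol in electronic energy between the separate, relaxed molecules of the two sides at B3LYP/def2-SVP//B3LYP-D3(BJ)/def2-SVP in the gas phase. Then comes a reaction energy of -22.7 kcal/mol in electronic energy between the separate, relaxed molecules of the two sides at M06-2X/def2-TZVP//B3LYP-D3(BJ)/def2-SVP in the gas phase. The account closes with a reaction energy of -22.1 kcal/mol in electronic energy between the separate, relaxed molecules of the two sides at ωB97M-V/def2-TZVP//B3LYP-D3(BJ)/def2-SVP in the gas phase.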